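The first thought on seeing `Br[C:1]([CH:7]=[CH2:2])=[CH2:6].COC(=O)[C:3](SC)=[CH2:5]>>COC(=O)[C@@:3]1(SC)[CH2:6][C:1](Br)=[CH:7][CH2:2][CH2:5]1` would be that the two ends of the new ring should be unequal. The step drawn here, read from left to right, is a Diels-Alder reaction. Partner A is `[CH2:2]=[CH:7][C:1](=[CH2:6])Br`, which bears C1, C2, C6 and C7, and partner B is `[CH2:5]=[C:3](SC)C(=O)OC`, which bears C3 and C5. C3 bears the ester group and the thiomethyl group, and C5 is a bare methylene end. On partner A, C2 is a methylene end too, and C6 is a methylene end next to C1, which bears the bromine. Partner A brings the four-carbon run C6, C1, C7 and C2, and partner B brings the two-carbon run C3 and C5. C2-C5 and C6-C3 are the two new bonds, and they close a six-membered ring. In the drawing, C2-C7, C1-C6 and C5-C3 each drop to a single bond, and C7-C1 rises to a double bond. The bromine stays on C1, and both groups stay on C3.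

The forecaster reasoned that C3 would be the distinct end of partner B. It reasoned that the ester group would withdraw electron density by conjugation and that the thiomethyl group would donate it. The forecaster thought that these two groups would shield C3 and that they could also stabilise a developing radical or charge. C5 was thought to have the larger coefficient in the accepting orbital of partner B. The forecaster concluded that C2-C5 between the two unencumbered ends would form first and be the shorter bond at the transition state. The forecaster reasoned that C6-C3 would lag well behind and stay the longer one, since forming it should push C6 onto a centre that would become quaternary. For the barrier, the forecaster reasoned that partner B would lose some conjugation as C3 pyramidalised. The forecaster assumed that the bromine would favour this orientation only weakly, but probably mistook the direction, since a bromine at this position of a diene usually favours the opposite orientation. The forecaster inferred its barrier from these two points. The forecaster judged that the geometry would be midway along on average, since one bond should be far advanced and the other barely begun.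

The transition state on this path is exo, with the ester carbonyl group s-cis to the reacting C5-C3 double bond, and its reacting atoms form a ring of six atoms. In the optimised saddle point the calculation has C2-C5 measuring 1.97 Å at the transition state. The forecast of 2.05 Å for C2-C5 came out 0.08 Å too long, which counts as a hit. The other new bond appears with C6-C3 measuring 2.99 Å. The forecast of 2.45 Å for C6-C3 came out 0.54 Å too short. The ring of the product `COC(=O)[C@:3]1(SC)[CH2:5][CH2:2][CH:7]=[C:1](Br)[CH2:6]1` then carries C2-C5 measuring 1.54 Å at the product end of the path and C6-C3 measuring 1.55 Å.

Lengths give way to bonding at this point. By bond order is meant the Wiberg bond order in the IAO basis, by charge the IAO charge, at B3LYP-D3(BJ)/def2-SVP. The two new bonds appear in the saddle point with a bond order of 0.51 for C2-C5 at the transition state and a bond order of 0.12 for C6-C3. Within partner A the same structure has a bond order of 1.42 for C2-C7, a bond order of 1.27 for C7-C1 and a bond order of 1.66 for C1-C6. Within partner B there stands a bond order of 1.39 for C5-C3. Expressed as progress, C2-C5 stands at 50% of its change in bond order. For the other new bond, C6-C3 stands at 12% of its change in bond order. On average the two forming bonds stand at 31% of their change in bond order. The blind forecast that the transition state would be central does not hold: the transition state is early. As for the sequence, along the path C6-C3 lags behind C2-C5. The path runs in two stages through a single transition state, with no minimum between them.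

The charges on the two ends of partner A come next. The calculation has C2 with a charge of -0.27 e at the reactant end of the path and C2 with a charge of -0.24 e at the transition state. At the opposite end stand C6 with a charge of -0.30 e at the reactant end of the path and C6 with a charge of -0.32 e at the transition state.

Energies enter with one convention. Barriers are counted from the separated molecules; unless something else is named they are given in electronic energy, in the gas phase, at ωB97X-D/def2-TZVP//B3LYP-D3(BJ)/def2-SVP. Bringing the first molecule to its saddle-point geometry costs 14.4 kcal/mol of electronic energy to distort partner A into its transition-state shape at B3LYP-D3(BJ)/def2-SVP in the gas phase. The second molecule takes 11.9 kcal/mol of electronic energy to distort partner B into its transition-state shape at B3LYP-D3(BJ)/def2-SVP in the gas phase. Set against these two costs is an electronic interaction energy of -20.1 kcal/mol between the two distorted partners at the transition state at B3LYP-D3(BJ)/def2-SVP in the gas phase. The 14.4 kcal/mol of electronic energy to distort partner A, the 11.9 kcal/mol of electronic energy to distort partner B and the electronic interaction energy of -20.1 kcal/mol between them add up to the barrier of 6.2 kcal/mol in electronic energy above the separated molecules at B3LYP-D3(BJ)/def2-SVP in the gas phase.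

Continuum models of the surrounding medium are the next question. Going from the gas phase to a conductor-like polarizable continuum model of toluene at B3LYP-D3(BJ)/def2-SVP, in electronic energy, moves the barrier, counted from the separated molecules, by 0.5 kcal/mol, which counts as about the same. Going from the gas phase to a conductor-like polarizable continuum model of acetonitrile at B3LYP-D3(BJ)/def2-SVP, in electronic energy, moves the barrier, counted from the separated molecules, by 0.9 kcal/mol, which counts as about the same. Over the whole step the calculation arrives at a reaction energy of -48.8 kcal/mol in electronic energy between the separate, relaxed molecules of the two sides at ωB97X-D/def2-TZVP//B3LYP-D3(BJ)/def2-SVP in the gas phase.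

What remains is the height of the barrier across the functionals. Keeping the structures of the saddle point and of the minima on both sides as B3LYP-D3(BJ)/def2-SVP gave them, the barrier in electronic energy above the separated molecules in the gas phase is 6.2 kcal/mol at B3LYP-D3(BJ)/def2-SVP, 11.1 kcal/mol at M06-2X/6-31G(d), 4.5 kcal/mol at PBE0-D3(BJ)/def2-SVP, 15.2 kcal/mol at ωB97M-V/def2-TZVP and 14.9 kcal/mol at ωB97X-D/def2-TZVP. The blind forecast of 23.0 kcal/mol for the barrier in electronic energy above the separated molecules at ωB97X-D/def2-TZVP//B3LYP-D3(BJ)/def2-SVP in the gas phase came out 8.1 kcal/mol too high.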